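The bonds that have to be made and changed are those of the labelled reaction `C/[N+:5]([O-:9])=[CH:2]/C#N.FC(F)(F)[C:6]#[CH:7]>>C[N:5]1[O:9][C:6](C(F)(F)F)=[CH:7][C@@H:2]1C#N`. As drawn, from left to right, this step is a 1,3-dipolar cycloaddition of a nitrone to an alkyne.

Two bonds form, C2-C7 and O9-C6, and each joins one end of the nitrone to one end of the alkyne. The nitrone supplies the three-atom unit C2, N5 and O9, in which C2 is double-bonded to N5 and N5 is single-bonded to O9. As drawn, N5 carries a formal positive charge and O9 a formal negative charge. Beyond these two neighbours, N5 bears a methyl group. C2 bears one hydrogen and a cyano group, attached through the cyano carbon.

The alkyne supplies C6 and C7, joined by a triple bond. C6 bears a trifluoromethyl group, and C7 is the terminal carbon with one hydrogen. The labels pair the ends in one way: O9 bonds to the carbon with the trifluoromethyl group, and C2, the carbon with the cyano group, bonds to the terminal carbon C7.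

Of the bonds already present, C2-N5 drops to a single bond and C7-C6 drops to a double bond. N5-O9 is drawn as a single bond on both sides of the arrow. No bond is drawn as breaking, and all the atoms of the two molecules end up in one product.

That product contains a new ring of five atoms, running N5, O9, C6, C7, C2 and back to N5. Its only carbon-carbon double bond in the ring lies between C6 and C7, and the ring nitrogen and oxygen carry no formal charge. C2 is now a stereocentre, drawn with one defined configuration.

In this class two molecules meet at the saddle point; level, geometries and harmonic frequencies: B3LYP-D3(BJ)/def2-SVP; ideal gases, 298.15 K, 1 atm each; barriers count from the separated molecules. The Gibbs free energy of activation is the electronic barrier plus the changes in zero-point energy and thermal enthalpy, plus the entropy term, which is minus the temperature times the change in entropy. In electronic energy 8.1 kcal/mol, in free energy 20.9 kcal/mol: this reaction's correction comes to +12.8 kcal/mol. The entropy term alone comes to +12.4 kcal/mol: at the saddle point two molecules move as one unit, and free motion has turned into vibration. 201 reactions counted for the class: a median correction of +13.1 kcal/mol, four in five between +12.0 kcal/mol and +14.2 kcal/mol; here it lies inside that range. Among these reactions a correction of +13.1 kcal/mol brought the electronic barrier to the one in free energy, within a margin of 1.1 kcal/mol, in at least four cases in five. Here: 21.2 kcal/mol by the sum, 20.9 kcal/mol by the calculation: 0.3 kcal/mol apart, inside the margin.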